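Question: how does `COC(C=C=O)C(=O)O` turn into `COC1(O)C=CC(=O)O1`, in what sequence do the bonds change, and how high is the barrier?

Start with the structures as drawn, `C[O:7][CH:6]([C:3](O)=[O:1])[CH:5]=[C:2]=O>>C[O:7][C:3]1(O)[O:1][C:2](=O)[CH:5]=[CH:6]1`. In the reactant C6 is a saturated carbon that carries three groups: the methoxy group through O7, the carboxylic acid group through C3, and the ketene unit through C5. O1 is the doubly bonded oxygen of the acid, and C2 is the central carbon of the ketene, with its own terminal oxygen. In the product O1, C2, C5, C6 and C3 make up a five-membered ring. C3 now bears both the hydroxyl group and the methoxy group, and C2 is a ring carbonyl carbon. Reading one structure against the other, C2-O1 forms and closes the ring. C6-O7 breaks, and C3-O7 forms, so the methoxy group moves from C6 to its neighbour C3. C3-O1 drops to a single bond, C2-C5 drops to a single bond, and C6-C5 rises to a double bond. Counting O7 in, the reacting atoms make a ring of six in the transition state.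

What would one expect from these structures alone? The forecaster reasoned that O1 would attack the ketene carbon C2 and that this closure would carry the main cost. It reasoned that C3 would then become cation-like and that C5 would become carbanion-like. The forecaster argued that the charge growing on C5 would push the methoxy group off C6, so C6-O7 should give way ahead of the making of C3-O7. The new bond at C3 was expected only once O7 had crossed over. The forecaster pictured two stages through one transition state: closure with loss of the methoxy group should come first, and recombination at C3 should come second. The transition state was expected near the middle of the bond changes. For the height, the forecaster thought that a reactive ketene and a small ring would help, while it judged that three changing bonds and a weak neutral nucleophile would keep the barrier from being small.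

Now along the path. Two conventions are needed: unless something else is named, an energy here is an electronic energy at B3LYP-D3(BJ)/def2-SVP in the gas phase, and a barrier is counted from the minimum at the reactant end of the path; and the charges are IAO charges and the bond orders are of Wiberg's kind, in the IAO basis.

Where is the top, and what do the three oxygen bonds look like there? According to the calculation, the transition state lies at 48% of the stretch of the path in which the bonds change. At that place, 48% into the stretch of the path in which the bonds change, the electronic energy at B3LYP-D3(BJ)/def2-SVP in the gas phase stands at 29.1 kcal/mol above the minimum at the reactant end of the path; C3-O7 is 2.01 Å long (bond order 0.27), C2-O1 is 1.66 Å long (0.58), C6-O7 is 1.87 Å long (0.41). On the position: the blind forecast that the transition state would be central holds: judged by how far the bond changes have come, the transition state is central.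

Next comes the sequence of the bond changes. The calculation finds that C6-O7 is half changed at 44% of the stretch of the path in which the bonds change, and that C3-O7 is half changed at 67% of that stretch. For the ring closure, along the path C6-O7 and C2-O1 change together. On the sequence of the two bonds to O7: the blind forecast that C6-O7 would change before C3-O7 along the path holds: along the path C6-O7 changes before C3-O7. On the shape of the path: the forecast that the path would run in two stages does not hold: the path has a single stage.

At the product end the thing to look at is whether O7 has settled on C3. The calculation gives a point where, 98% into the stretch of the path in which the bonds change, the electronic energy at B3LYP-D3(BJ)/def2-SVP in the gas phase stands at -3.1 kcal/mol above the minimum at the reactant end of the path; C3-O7 is 1.46 Å long (bond order 0.87), C2-O1 is 1.40 Å long (0.98), C6-O7 is 2.24 Å long (0.05).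

Finally the height. The calculation gives a barrier in electronic energy above the minimum at the reactant end of the path at B3LYP-D3(BJ)/def2-SVP in the gas phase that comes to 29.1 kcal/mol. Beside it stands a barrier in electronic energy above the minimum at the reactant end of the path at ωB97M-V/def2-TZVP//B3LYP-D3(BJ)/def2-SVP in the gas phase that comes to 32.4 kcal/mol. On the height: the blind forecast of 28.0 kcal/mol for the barrier in electronic energy above the minimum at the reactant end of the path at B3LYP-D3(BJ)/def2-SVP in the gas phase lies 1.1 kcal/mol under the calculated value and counts as a hit.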